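The question: what happens, bond by bond, in the step `CO[C:2]#[CH:5].CCO[BH:8]OCC>>CCO[B:8](OCC)[C:2](OC)=[CH2:5]`, and how high is its barrier?

C2-B8 and C5-H8 have to form, and B8-H8 has to break. The carbon-carbon triple bond between C2 and C5 becomes a double bond in the product. The step drawn here, read from left to right, is a hydroboration of an alkyne by a free monomeric borane, boron and hydrogen adding to one side over four centres. Partner A is `[CH:5]#[C:2]OC`, which bears C2 and C5, and partner B is `CCO[BH:8]OCC`, which bears H8 and B8.

Now the groups on the reacting atoms. C2 carries a methoxy group, C5 carries one hydrogen, and B8 carries two ethoxy groups beside H8. In the product, C2 holds both the methoxy group and boron, and C5 holds two hydrogens. Three questions arise from this drawing. How long are the three bonds at the saddle point? Do the two new bonds advance at one pace? Which partner gives up electrons?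

The optimised saddle point, with a single imaginary frequency of 695i cm-1, has 1.74 Å for C2-B8 and 1.73 Å for C5-H8 and 1.28 Å for B8-H8 at the transition state. To compare progress, a measure is needed: by bond order is meant the Wiberg bond order in the IAO basis, by charge the IAO charge, at B3LYP-D3(BJ)/def2-SVP. C2-B8 has covered 59% of the way to its product bond order at the transition state, and C5-H8 has covered 18% of the way to its product bond order. B8-H8 has covered 28% of the way to its product bond order. As for the sequence, along the path C5-H8 lags behind C2-B8. The path has a single stage. The three forming and breaking bonds have made 35% of their change in bond order on average at the transition state, and this is an early transition state.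

Next, the flow of electrons between the partners. Partner A has given up 0.25 e of charge at the transition state, and partner B has taken up 0.25 e of charge at the transition state. The frontier orbitals give a gap of 7.6 eV from the HOMO of partner A to the LUMO of partner B at B3LYP-D3(BJ)/def2-SVP.

Energies come next, and unless the sentence names something else, read every energy as electronic energy at ωB97M-V/def2-TZVP on geometries from B3LYP-D3(BJ)/def2-SVP in the gas phase and every barrier as measured from the complex of the two partners. What does it cost to bend each partner into shape? The electronic distortion energy of partner B at B3LYP-D3(BJ)/def2-SVP in the gas phase, 34.7 kcal/mol, is larger than that of partner A, 10.3 kcal/mol. Between the bent partners, the calculation finds an electronic interaction energy of -16.1 kcal/mol between the two distorted partners at the transition state at B3LYP-D3(BJ)/def2-SVP in the gas phase.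

How high is the step? The climb comes out as a barrier of 37.0 kcal/mol in electronic energy above the complex of the two partners at ωB97M-V/def2-TZVP//B3LYP-D3(BJ)/def2-SVP in the gas phase. Where does the step end? Its end point lies at a reaction energy that comes to -48.4 kcal/mol in electronic energy between the minima at the two ends of the path at ωB97M-V/def2-TZVP//B3LYP-D3(BJ)/def2-SVP in the gas phase.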